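`C[N-:6][N+:8]#[C:3]C(F)(F)F.CO[C@H](C)[CH:5]=[O:1]`

The ring of atoms in which the bonds change holds five reacting atoms at the saddle point, N6, N8, C3, O1 and C5, and the reaction as drawn is `C[N-:6][N+:8]#[C:3]C(F)(F)F.CO[C@H](C)[CH:5]=[O:1]>>CO[C@H](C)[C@H:5]1[N:6](C)[N:8]=[C:3](C(F)(F)F)[O:1]1`. The step drawn here, read from left to right, is a 1,3-dipolar cycloaddition of a nitrile imine to a carbonyl group.

One molecule is the nitrile imine `C[N-:6][N+:8]#[C:3]C(F)(F)F`. Its three reacting atoms form a chain that runs from N6 through N8 to C3. N6 carries the formal negative charge and a methyl group. N8 carries the formal positive charge and is joined to C3 by a triple bond as drawn. C3 bears the trifluoromethyl group. The other molecule is the aldehyde `CO[C@H](C)[CH:5]=[O:1]`, whose carbonyl group joins C5 and O1 by a double bond. C5 carries a hydrogen atom and is bonded to a neighbouring carbon that bears a methoxy group, a methyl group and a hydrogen atom. That neighbouring carbon is a stereocentre as drawn, and none of its bonds stands among those that change.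

Two bonds form, and each links an end of the chain to an atom of the carbonyl group. C3-O1 joins the carbon end of the chain to the carbonyl oxygen. N6-C5 joins the nitrogen end of the chain to the carbonyl carbon. O1-C5 drops to a single bond. C3-N8, a triple bond in the drawn reactant, stands as a double bond in the drawn product. N6-N8 is drawn as a single bond on both sides of the arrow. The product is `CO[C@H](C)[C@H:5]1[N:6](C)[N:8]=[C:3](C(F)(F)F)[O:1]1`, and its drawing has no formal charges. Its ring closes through C5, O1, C3, N8 and N6, in that order around the ring. The trifluoromethyl group stays on C3, the methyl group stays on N6, and C5 keeps its hydrogen atom and its side chain. C5 is itself a stereocentre in the drawn product, next to the stereocentre carried over from the aldehyde.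

A bond's progress is the share made of its change in Wiberg bond order from end to end of the path; the energies, electronic, in the gas phase, at B3LYP-D3(BJ)/def2-SVP, count from the complex of the two partners. This step's barrier is 8.2 kcal/mol and its reaction energy -48.3 kcal/mol. The saddle point in numbers: C3-O1 2.13 Å (bond order 0.22) and N6-C5 2.13 Å (bond order 0.30). 25%: so far, on the mean, the two forming bonds have come at the saddle point; over 54 steps of the class, computed alike, the median is 26%, and the middle eight tenths run from 25% to 29%: this step lies at the lower edge of that span, within a point of its end. Halved at the median of their reaction energies, -42.9 kcal/mol, these steps show a median of 26% at the saddle points of the more downhill half and of 27% in the other half: within a point of each other: in this class the two halves do not part; this step is of the more downhill half. Three classes, computed alike and ordered by their median reaction energies, each with that median and, behind it, the median of how far the bonds have come at its saddle points: this step's own class, 54 steps: -42.9 kcal/mol, 26%; 32 steps of the kind a 1,3-dipolar cycloaddition of a nitrone to a thiocarbonyl group: -15.2 kcal/mol, 34%; 160 steps of the kind a loss of dihydrogen from a five-membered ring (a 1,4-elimination across the ring): +9.0 kcal/mol, 46%. In this step's class the bonds have come within 3 points of the class's median in eight of ten or more of the steps: so much to allow for on a next step of the class.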